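`C=[C:8](O/[C:3](C)=[CH:7]\C)[NH2:6]`

You have an amino group on C8 and a methyl group on each of C3 and C7 in this reaction: `C=[C:8](O/[C:3](C)=[CH:7]\C)[NH2:6]>>C=[C:8]1O[C:3]1(C)[CH:7](C)[NH2:6]`. A class here gathers steps in which the same bonds change; in this step a carbon-carbon bond forms, a carbon-nitrogen bond forms, a carbon-nitrogen bond breaks and a carbon-carbon double bond becomes a single bond; its fellow members are steps that start from one molecule, from two public data sets, recomputed here. For the class it counts which bonds change and which of them share an atom, nothing else in the molecule; no member has more than 10 non-hydrogen atoms. What is the starting molecule? It is an open-chain ether: one oxygen links C8 and C3, and each of these two carbons is an alkene carbon. C8 has its double bond to a methylene end, and C3 has its double bond to C7. N6 is the amino nitrogen, with two hydrogens, and C7 carries one hydrogen beside its methyl group. Which bonds change? C8-N6 breaks and N6-C7 forms: the amino nitrogen passes from C8 to C7. C8-C3 forms across the ether oxygen, and C3-C7 drops to a single bond. At the saddle point the reacting atoms C8, C3, C7 and N6 form a ring of four atoms. And the product? What is new in it is a three-membered ring of C8, the oxygen and C3. In that ring, C3 now carries C7 as a substituent, and C7 now carries the amino group. The geometries come from B3LYP-D3(BJ)/def2-SVP; the barriers, electronic energies in the gas phase, count from the minimum at the reactant end of the path. 83.9 kcal/mol at B3LYP-D3(BJ)/def2-SVP, 83.4 kcal/mol at ωB97M-V/def2-TZVP: this step's barrier moves by -0.5 kcal/mol between the two. Of its class 182 steps are computed alike: for them that move has a median of -1.7 kcal/mol, and eight of ten lie between -3.8 kcal/mol and +2.4 kcal/mol: this step lies inside that span. A median move of -1.7 kcal/mol is less than the scatter around it: the allowance counts for more than the median; take the barrier at B3LYP-D3(BJ)/def2-SVP of a next step computed alike and add the median of its class; the barrier at ωB97M-V/def2-TZVP should lie within 4.1 kcal/mol of that: of the steps counted, eight of ten or more bear that out. Left as it stands, this step's 83.9 kcal/mol at B3LYP-D3(BJ)/def2-SVP lies 0.5 kcal/mol from its barrier at ωB97M-V/def2-TZVP; once the median is added the distance is 1.2 kcal/mol (the sum: 82.2 kcal/mol): within the allowance; here the barrier at B3LYP-D3(BJ)/def2-SVP taken as it is lies nearer than the sum. The 182 steps counted include this step.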